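Which groups sit on the reacting atoms of `C=CC[N:9]=[N+:6]=[N-:4].CS(=O)(=O)/[CH:7]=[CH:8]/C>>C=CC[N:9]1[N:6]=[N:4][C@@H:8](C)[C@@H:7]1S(C)(=O)=O`? N9 carries the allyl group, and N4 is the open end of the azide. C7 carries the methylsulfonyl group, and C8 carries a methyl group. The bonds N9-C7 and N4-C8 form. C7-C8 drops to a single bond, N9-N6 drops to a single bond, and a five-membered ring closes.

As drawn, from left to right, this step is a 1,3-dipolar cycloaddition of an azide to an alkene.

How high should the climb be? The forecaster reasoned that the sulfonyl group on C7 would pull density from the alkene and lower its empty orbital. It reasoned, mistakenly, that the filled orbital of the azide on N9 should meet C7 in the strongest frontier interaction; the sulfonyl group in fact makes the empty orbital of the alkene larger on the far carbon, C8. The forecaster expected this supposed match to lower the barrier somewhat. It expected the methyl group on C8 to reduce the electron poverty of the alkene. The forecaster judged alkenes to be poorer partners for azides than alkynes.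

What should the whole step release? The forecaster reasoned that two new sigma bonds would replace the carbon-carbon pi bond and the azide pi system. It expected the lost delocalization of the azide to cost something. The forecaster expected a downhill step all the same.

How high is the saddle point? Unless something else is named, barriers are counted from the separated molecules and given in electronic energy, in the gas phase, at ωB97M-V/def2-TZVP//B3LYP-D3(BJ)/def2-SVP. The calculation gives a barrier of 17.1 kcal/mol at ωB97M-V/def2-TZVP//B3LYP-D3(BJ)/def2-SVP in the gas phase, in electronic energy, above the separated molecules. The blind forecast of 22.0 kcal/mol for the barrier in electronic energy above the separated molecules at ωB97M-V/def2-TZVP//B3LYP-D3(BJ)/def2-SVP in the gas phase was 4.9 kcal/mol too high.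

What happens to that number as the kind of energy changes? Zero-point energy brings a barrier of 18.5 kcal/mol at ωB97M-V/def2-TZVP//B3LYP-D3(BJ)/def2-SVP in the gas phase, in electronic energy with zero-point energy, above the separated molecules. Enthalpy brings a barrier of 17.8 kcal/mol at ωB97M-V/def2-TZVP//B3LYP-D3(BJ)/def2-SVP in the gas phase, in enthalpy, above the separated molecules. Free energy brings a barrier of 32.3 kcal/mol at ωB97M-V/def2-TZVP//B3LYP-D3(BJ)/def2-SVP in the gas phase, in free energy (harmonic, 1 atm), above the separated molecules. The treatment of low modes brings a barrier of 32.8 kcal/mol at ωB97M-V/def2-TZVP//B3LYP-D3(BJ)/def2-SVP in the gas phase, in free energy (low modes after Grimme, 1 atm), above the separated molecules.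

What does the standard state change? The standard state of a free energy for dissolved molecules is the fixed concentration at which each species is counted, in place of a fixed gas pressure. That choice brings a barrier of 30.4 kcal/mol at ωB97M-V/def2-TZVP//B3LYP-D3(BJ)/def2-SVP in the gas phase, in free energy (harmonic, 1 M), above the separated molecules. With the low-mode treatment as well, the count stands at a barrier of 30.9 kcal/mol at ωB97M-V/def2-TZVP//B3LYP-D3(BJ)/def2-SVP in the gas phase, in free energy (low modes after Grimme, 1 M), above the separated molecules.

Where else can the count start? The two partners also form a complex, and from there the calculation has a barrier of 23.5 kcal/mol at ωB97M-V/def2-TZVP//B3LYP-D3(BJ)/def2-SVP in the gas phase, in electronic energy, above the complex of the two partners. The same complex as zero yields a barrier of 26.9 kcal/mol at ωB97M-V/def2-TZVP//B3LYP-D3(BJ)/def2-SVP in the gas phase, in free energy (harmonic, 1 M), above the complex of the two partners.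

How far apart do the two zeros lie? Counted from the complex of the two partners the barrier in electronic energy at B3LYP-D3(BJ)/def2-SVP in the gas phase is 11.9 kcal/mol higher than counted from the separated molecules. The depth of the complex is no sharp number here: in a double-zeta basis close partners borrow each other's basis functions, and that lowers both the complex and the transition state by a few kcal/mol against the separated molecules.

Where does the step lead? The step brings a reaction energy of -32.9 kcal/mol at ωB97M-V/def2-TZVP//B3LYP-D3(BJ)/def2-SVP in the gas phase, in electronic energy, between the separate, relaxed molecules of the two sides. The path shows a reaction energy of -22.2 kcal/mol at ωB97M-V/def2-TZVP//B3LYP-D3(BJ)/def2-SVP in the gas phase, in electronic energy, between the minima at the two ends of the path. Concerning the reaction energy, the blind forecast of -22.0 kcal/mol for the reaction energy in electronic energy between the separate, relaxed molecules of the two sides at ωB97M-V/def2-TZVP//B3LYP-D3(BJ)/def2-SVP in the gas phase was 10.9 kcal/mol too high.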